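`C[C:3](C)=[S+:1][O-:4].CO/[CH:8]=[CH:2]/C=O`

Begin with the ring of five reacting atoms at the saddle point, S1, O4, C8, C2 and C3, which you can pick out of the reaction as drawn: `C[C:3](C)=[S+:1][O-:4].CO/[CH:8]=[CH:2]/C=O>>CO[C@H:8]1[O:4][S:1][C:3](C)(C)[C@@H:2]1C=O`. The step drawn here, read from left to right, is a 1,3-dipolar cycloaddition of a sulfine (a thiocarbonyl oxide) to an alkene.

What are the two molecules? On the left you have the sulfine `C[C:3](C)=[S+:1][O-:4]`. Its sulfur, S1, carries a formal positive charge and its oxygen, O4, a formal negative charge. S1 is joined to O4 by a single bond and to C3 by a double bond. C3 bears two methyl groups.

The alkene is `CO/[CH:8]=[CH:2]/C=O`, and its double bond runs between C8 and C2. What sits on those two carbons? C8 bears a methoxy group and one hydrogen. C2 bears an aldehyde group and one hydrogen. The methoxy group and the aldehyde group are drawn trans across C2-C8.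

Now, which atom of the sulfine meets which atom of the alkene? You can read that off the labels. Two bonds form. C3-C2 forms between the sulfine carbon with its two methyl groups and the alkene carbon with the aldehyde group. O4-C8 forms between the sulfine oxygen and the alkene carbon with the methoxy group. C3-S1 drops to a single bond, and C2-C8 drops to a single bond. S1-O4 is drawn as a single bond on both sides of the arrow.

What do you get? The product is `CO[C@H:8]1[O:4][S:1][C:3](C)(C)[C@@H:2]1C=O`. Follow its ring with your finger: O4 to S1, S1 to C3, C3 to C2, C2 to C8, and C8 back to O4. The formal charges on S1 and O4 are gone. C3 keeps its two methyl groups, C2 keeps its aldehyde group and its hydrogen, and C8 keeps its methoxy group and its hydrogen. C2 and C8 are drawn as stereocentres in the product. The shape of the saddle point is endo, and the aldehyde's carbonyl group is turned s-trans to the reacting double bond, C2-C8.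

Energies are electronic, at B3LYP-D3(BJ)/def2-SVP in the gas phase, counted from the complex of the two partners; how far a bond has come means the share made of its change in Wiberg bond order between the path's two ends. 18.8 kcal/mol up to the saddle point, -21.4 kcal/mol from end to end of the path. At the saddle point C3-C2 measures 2.24 Å (bond order 0.36) and O4-C8 measures 2.02 Å (bond order 0.37). At the saddle point the two forming bonds have come 38% of their way on the mean; its class, 299 steps computed alike, has a median of 37%, with eight of ten from 33% to 39%: this step lies at the upper edge of that span, within a point of its end. Up to a reaction energy of -30.6 kcal/mol, their median, these steps make up the more downhill half, with saddle points at a median of 36%; the other half at 38%: in this class the bonds have come less far at the saddle points of the more downhill steps; this step is of the less downhill half. From class to class: of the 87 classes computed alike, the third whose median reaction energies are the most downhill (-107.9 kcal/mol to -31.5 kcal/mol) has its classes' saddle points at a median of 27%, the middle third 39%, the third at the uphill end (-9.5 kcal/mol to +39.7 kcal/mol) 51%; this step's class, at -30.6 kcal/mol, is of the middle third; for related steps textbooks know this direction, the more downhill the earlier the saddle point, as the Hammond postulate. Eight of ten or more of the steps of this step's class keep within 4 points of its median; allow for as much on a next step of the class; less far the more downhill that next step is. At the more reliable ωB97M-V/def2-TZVP the median reaction energy for this step's class would be about -27 kcal/mol in place of -30.6 kcal/mol.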